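One bond has to be made and one has to be broken in `OC[C@@H:6]([CH2:1][CH:8]=[CH2:4])[CH:7]=[CH2:9]>>OC/[CH:6]=[CH:7]\[CH2:9][CH2:4][CH:8]=[CH2:1]`: C4-C9 forms and C1-C6 breaks. Start at C6, the carbon that carries the hydroxymethyl group. It also carries a vinyl group, made of C7 and C9, and an allyl arm, which runs from C1 through C8 to the end carbon C4. Walk along the chain from C4 through C8, C1, C6 and C7 to C9 and you pass six carbons, with a double bond at each end and the single bond C1-C6 in the middle. The two end carbons, C4 and C9, are the pair that has to meet. Join those ends and cut the middle, and the double bonds have to shift. C4-C8 drops to a single bond. C7-C9 drops to a single bond. C8-C1 rises to a double bond, and C6-C7 rises to a double bond. This is the skeleton change of a Cope rearrangement: nothing is added and nothing leaves, and reactant and product are isomers.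

Now read the product. C6 has lost its allyl arm and is an alkene carbon, still holding the hydroxymethyl group, with C7 as its double-bond partner. C9 and C4 are two neighbouring methylene groups, and they link C7 to C8. The far end of the chain is a terminal alkene made of C8 and C1. As drawn, the hydroxymethyl group and C9 stand on the same side of C6-C7, so this is a cis alkene. C6 is a stereocentre in the reactant. In the product it is no stereocentre at all. The hydroxyl oxygen bears no label and none of its bonds changes. The optimised transition state is a boat: its reacting atoms C4, C8, C1, C6, C7 and C9 form a ring of six atoms.

Each number in a solvent rests on single points at the gas-phase geometries, in electronic energy at B3LYP-D3(BJ)/def2-SVP, and is set against the gas phase; the barrier is counted from the minimum at the reactant end of the path; up to 0.5 kcal/mol counts as about the same. The calculation gives a barrier of 40.2 kcal/mol in the gas phase. Acetonitrile raises the barrier by 0.1 kcal/mol in the conductor-like model and lowers it by 0.3 kcal/mol in SMD: both count as about the same as in the gas phase. Toluene leaves the barrier unchanged to the tenth of a kcal/mol in the conductor-like model and lowers it by 0.2 kcal/mol in SMD: both count as about the same as in the gas phase. In the conductor-like model the barrier comes out about the same in acetonitrile and in toluene: 0.1 kcal/mol apart. By charge is meant the IAO charge. The labelled atoms are the chain carbons C1, C4, C6, C7, C8 and C9, and at them C4-C9 forms, C1-C6 breaks, C8-C1 and C6-C7 rise to double bonds, and C4-C8 and C7-C9 drop to single bonds. The labelled atoms bear about as much charge, whatever its sign, at the transition state as at the reactant end of the path. Of every 100 steps computed alike whose labelled atoms bear about as much charge, signs aside, at the transition state, acetonitrile in the conductor-like model lowers the barrier in 48, leaves it about the same in 35 and raises it in 17: this step is one of the 35 with about the same barrier; in SMD acetonitrile leaves this step's barrier about the same. B3LYP-D3(BJ)/def2-SVP puts this step's gas-phase barrier too low: on the same geometries ωB97M-V/def2-TZVP gives 47.8 kcal/mol.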